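The step `C=[CH:7][N:3]1[C:6](=C)[NH:5]1>>C=[CH:7][N@H+:5]1[C:6](=C)[N-:3]1` requires one bond to be made, N5-C7, and one to be broken, N3-C7. Steps of two public data sets, computed anew, with the same pattern of forming, breaking and order-changing bonds between the same elements make up its class.

The reactant is a neutral molecule of four carbon atoms and two nitrogen atoms, built on a three-membered ring of N3, C6 and N5. The two nitrogen atoms are bonded to each other and each is bonded to C6, so the ring is a diaziridine. C6 carries no hydrogen: besides its two ring bonds, it holds an exocyclic methylene through a carbon-carbon double bond. N3 bears a vinyl group, attached through C7, the carbon of that group with one hydrogen; the other end of the vinyl group is a terminal methylene. N5 bears a single hydrogen. Neither ring nitrogen has a formal charge in the reactant.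

Between the two drawings, the vinyl group passes from one ring nitrogen to the other. C7 is bonded to N3 on the left of the arrow and to N5 on the right, and N3 and N5 are directly bonded neighbours in the ring. The three-membered ring is present on both sides, as are the exocyclic methylene on C6 and the carbon-carbon double bond of the vinyl group. N3-C6 is drawn as a single bond on both sides.

New in the product is the attachment of the vinyl group at N5, which bears that group and the hydrogen, has a formal positive charge and is drawn with a defined configuration. N3 has no substituent outside the ring and bears a formal negative charge.

Electronic energies in the gas phase, barriers from the minimum at the reactant end of the path; both levels on geometries from B3LYP-D3(BJ)/def2-SVP. 65.2 kcal/mol at M06-2X/def2-TZVP, 65.3 kcal/mol at ωB97M-V/def2-TZVP: this step's barrier moves by +0.1 kcal/mol between the two. That move has a median of -0.1 kcal/mol in its class (59 steps computed alike) and runs from -1.8 kcal/mol to +0.6 kcal/mol in eight of ten: this step lies inside that span. The class's median move, -0.1 kcal/mol, is small: what counts on a next step of this class computed alike is the allowance: the barrier at M06-2X/def2-TZVP with the median added came within 1.7 kcal/mol of the barrier at ωB97M-V/def2-TZVP in eight of ten or more of these steps. On this step itself 65.2 kcal/mol with the median added gives 65.1 kcal/mol, 0.2 kcal/mol from the 65.3 kcal/mol at ωB97M-V/def2-TZVP: within that allowance; with nothing added the two barriers lie 0.1 kcal/mol apart; this step is itself among the 59 steps counted.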